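`C=[C:2]([C:7](=O)O)/[CH:1]=[N:8]/C`

How does the carboxyl carbon C7 get from C2 to N8 in `C=[C:2]([C:7](=O)O)/[CH:1]=[N:8]/C>>C=[C:2]=[CH:1][N:8](C)[C:7](=O)O`, and how high is the barrier?

One bond has to be made, C7-N8, and one has to be broken, C7-C2. The steps of its class are taken from two public data sets and computed anew: those in which the same pattern of bonds between the same elements forms, breaks and changes in order.

Now let us take the reactant slowly. It is one open-chain molecule, so there is no partner to bring in: the carbon C7 of the carboxylic acid group already belongs to the molecule that carries N8. C2 is a carbon of a carbon-carbon double bond whose other end is a terminal methylene group. Besides that double bond, C2 bears two substituents: the carboxylic acid group, through C7, and C1. C1 carries one hydrogen and is doubly bonded to N8, and N8 bears a methyl group, so the reactant is an imine as well as an unsaturated acid. Count along the chain from C7: it takes three bonds to reach N8, through C2 and C1. The carboxylic acid group therefore changes ends on the three-atom unit C2, C1, N8.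

Two other bonds change in the same step. C2-C1, drawn single, rises to a double bond. C1-N8, drawn double, drops to a single bond. At the saddle point the reacting atoms C7, N8, C1 and C2 form a ring of four atoms.

The product is an allene, with C2 as the middle carbon between the methylene carbon and C1. N8 now bears C1, C7 and the methyl group, which makes the new end of the molecule a carbamic acid.

Gas phase, electronic energies, barriers from the minimum at the reactant end of the path; the geometries come from B3LYP-D3(BJ)/def2-SVP. The barrier of this step: 60.7 kcal/mol at M06-2X/def2-TZVP; 60.7 kcal/mol at ωB97M-V/def2-TZVP; the move, 0.0 kcal/mol. Eight of ten of the 282 steps of its class computed alike show a move between -0.8 kcal/mol and +1.0 kcal/mol, with a median of -0.1 kcal/mol: this step lies inside that span. A small median move, -0.1 kcal/mol: what counts on a next step of this class computed alike is the allowance, 1.1 kcal/mol around the barrier at M06-2X/def2-TZVP with the median added: it held in eight of ten or more of these steps. On this step itself 60.7 kcal/mol with the median added gives 60.6 kcal/mol, 0.1 kcal/mol from the 60.7 kcal/mol at ωB97M-V/def2-TZVP: within that allowance; with nothing added the two barriers lie 0.0 kcal/mol apart; this step is one of the 282 steps counted.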